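`CC(=O)O[C:7]1=[C:2](C)[CH2:4][N:6]=[N:1][CH2:3]1`

Start with what hangs on the ring as drawn: C7 carries an acetoxy group through its ester oxygen, C2 carries a methyl group, and C3 and C4 are methylene carbons, each bonded to a ring nitrogen. The step as drawn: `CC(=O)O[C:7]1=[C:2](C)[CH2:4][N:6]=[N:1][CH2:3]1>>CC(=O)O[C:7]([C:2](C)=[CH2:4])=[CH2:3].[N:6]#[N:1]`. As drawn, from left to right, this step is a retro-Diels-Alder loss of dinitrogen from a 3,6-dihydropyridazine to a diene.

The reactant is one six-membered ring, walked round as C7, C2, C4, N6, N1, C3 and back to C7. It holds two double bonds across the ring from each other: C2-C7 between the two substituted carbons and N1-N6 between the two nitrogens. The other four ring bonds are single: C4-C2, C4-N6, C3-N1 and C7-C3. Neither nitrogen bears a hydrogen or a substituent, and the molecule carries no formal charges. The carbonyl and the methyl group of the acetoxy group stand outside the ring and take no part in the bond changes.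

Two bonds break: C4-N6 and C3-N1, the two carbon-nitrogen single bonds of the ring. The ring opens at both methylene carbons, and the two nitrogens leave as one molecule, dinitrogen, in which N1-N6 is a triple bond. C2-C7 drops to a single bond. C4-C2 rises to a double bond, and C7-C3 rises to a double bond. The organic product is an open chain of four carbons, C4, C2, C7, C3, with a methylene at each end and the methyl and acetoxy groups on the two inner carbons: `C=C(C)C(=C)OC(C)=O`.

Geometries from B3LYP-D3(BJ)/def2-SVP; on them electronic energies in the gas phase, barriers from the reactant at its lowest located minimum. At B3LYP-D3(BJ)/def2-SVP this step's barrier is 11.9 kcal/mol, at ωB97M-V/def2-TZVP 14.8 kcal/mol: a move by +2.9 kcal/mol. Among the 326 steps of its class computed alike the median move is +3.3 kcal/mol; between +2.5 kcal/mol and +4.4 kcal/mol lie eight of ten: this step lies inside that span. A next step of this class computed alike: its barrier at B3LYP-D3(BJ)/def2-SVP plus the class's median, give or take 1.1 kcal/mol, is what to expect at ωB97M-V/def2-TZVP: it held in eight of ten or more of these steps. Held against this step: the sum, 15.2 kcal/mol, lies 0.4 kcal/mol from the barrier at ωB97M-V/def2-TZVP, 14.8 kcal/mol: inside the allowance.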